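At the reactant end of the path, before any bond has started to change, there is a single molecule holding a single ring, and the whole step is written `CC[C@H:6]1[CH2:9][CH:3]=[N:2]1>>CC/[CH:6]=[N:2]\[CH:3]=[CH2:9]`. The step drawn here, read from left to right, is a four-electron ring opening of a 1-azetine.

What does the ring consist of? Reading round `CC[C@H:6]1[CH2:9][CH:3]=[N:2]1`, N2 is joined to C3 by a double bond, C3 to C9 by a single bond, C9 to C6 by a single bond, and C6 back to N2 by a single bond. That makes four ring atoms: three carbons and one nitrogen.

What sits on these four atoms? C6 bears an ethyl group and one hydrogen, and it is the stereocentre of the molecule. C9 is a methylene carbon with two hydrogens. C3 bears one hydrogen. N2 bears neither a hydrogen nor any group. The ethyl group is the one substituent on the ring, and its carbon C6 stands next to both N2 and C9.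

Which bond breaks? C9-C6 breaks, the ring bond between the methylene carbon and the carbon with the ethyl group. No pair of atoms that starts unbonded ends up bonded. With C9 and C6 parted, the ring is gone, and the four atoms form an open chain running C9, C3, N2, C6.

What becomes of the three bonds that remain? C9-C3 rises to a double bond. N2-C6 rises to a double bond. C3-N2 drops to a single bond. The one double bond of the reactant gives way to two double bonds, one on each side of N2.

What stands at the product end? `CC/[CH:6]=[N:2]\[CH:3]=[CH2:9]` is an open chain with no ring. C9 is now a terminal methylene carbon, double-bonded to C3, which keeps its one hydrogen. C6 keeps its ethyl group and its hydrogen, is double-bonded to N2, and is no longer a stereocentre. The ethyl group stands at one end of the four-atom chain and a bare methylene at the other.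

With the bonds named, how far has the breaking bond come where the energy peaks, and where does that stand among steps of the same class?

How far a bond has come means the share that it has made of its change in Wiberg bond order between the path's two ends; energies are electronic, at B3LYP-D3(BJ)/def2-SVP, in the gas phase, counted from the minimum at the reactant end of the path. 36.7 kcal/mol up to the saddle point, -6.4 kcal/mol from end to end of the path. At the saddle point C9-C6 measures 2.16 Å (bond order 0.55).

The breaking bond has come 46% of its way at the saddle point; the 284 steps of its class computed alike show a median of 46%, eight of ten between 44% and 50%: this step lies inside that span. These steps split at their median reaction energy, -6.2 kcal/mol: the more downhill half has its saddle points at a median of 45%, the other half at 47%: in this class the bonds have come less far at the saddle points of the more downhill steps; this step is of the more downhill half. Three classes computed alike, in the order of their median reaction energies, each with that median and with the median of how far the bonds have come at its saddle points: a 1,3-dipolar cycloaddition of a nitrile sulfide to an alkyne, 205 steps: -75.4 kcal/mol, 18%; a rearrangement of an isocyanide to a nitrile, 195 steps: -19.3 kcal/mol, 61%; this step's class, 284 steps: -6.2 kcal/mol, 46%.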